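Read the groups at the reacting atoms straight off the drawing in front of you: `[CH2:4]=[CH:8][CH:2]=[O:3].C1CO[CH:6]=[CH:5]C1>>C1CO[C@@H:6]2[O:3][CH:2]=[CH:8][CH2:4][C@@H:5]2C1`. As drawn, from left to right, this step is a hetero-Diels-Alder reaction of a heterodiene with an alkene. What is the heterodiene? You have an open chain: C4 is a methylene end, double-bonded to C8, and C8 is joined to the aldehyde carbon C2, which carries the carbonyl oxygen O3. And the alkene? It is a ring of six atoms with one oxygen in it, and its double bond joins C5 and C6. C6 bears the ring oxygen and one hydrogen; C5 bears a ring methylene group and one hydrogen. Which bonds change? Two bonds form, C4-C5 and O3-C6. C4-C8, C2-O3 and C5-C6 each drop to a single bond, and C8-C2 rises to a double bond. What is new in the product? You now see a new ring of six atoms with one oxygen, fused to the old ring along C5-C6; C6 bears two oxygens, and C5 bears C4. In this class two molecules meet at the saddle point; level, geometries and harmonic frequencies: B3LYP-D3(BJ)/def2-SVP, gas phase; both barriers count from the separated molecules. At absolute zero the vibrations still hold energy, the zero-point energy; its change up to the saddle point corrects the electronic barrier. With zero-point energy the barrier of this step reads 18.8 kcal/mol, in electronic energy 16.8 kcal/mol: they differ by the correction, +2.0 kcal/mol. Over 153 counted steps of the class: a median correction of +1.7 kcal/mol, +1.4 kcal/mol to +2.0 kcal/mol for four in five; this step's correction lies at the upper end of that range. With 1.7 kcal/mol added, the electronic barrier met the barrier with zero-point energy within 0.3 kcal/mol in at least four of five counted steps; the same serves for a further step of the class. Here: 18.5 kcal/mol by the sum, 18.8 kcal/mol by the calculation: 0.3 kcal/mol apart, inside the margin.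

How often such an estimate holds was counted on some computed cases of the class; for further cases it may hold less often.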